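Student: In `O=C[CH2:1][C:9]([N:3]=[CH2:6])=[CH2:7]>>O=C[CH2:1][CH2:7][C-:9]=[N+:3]=[CH2:6]`, which bonds change, and how high is the barrier?

Tutor: The bond to make is C7-C1, and the bond to break is C9-C1. A class means here the same pattern of bonds that form, break or change their order, between the same elements; its members are steps of two public data sets, computed anew. Now read the left side of the arrow, `[CH2:6]=[N:3][C:9](=[CH2:7])[CH2:1]C=O`. It is an open-chain molecule with three double bonds. Start at the methylene carbon C6, which is double-bonded to N3. N3 is singly bonded to C9. C9 bears three neighbours: N3, the methylene carbon C7 through a double bond, and C1. C1 is a methylene carbon that carries the aldehyde group, and that group stands outside the list of changing bonds.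

So the step is the shift of one group between two neighbouring carbons: C1, with the aldehyde group on it, leaves C9 and attaches to C7. No hydrogen changes its atom. In the same step C7-C9 drops to a single bond and C9-N3 rises to a double bond. C6-N3 is drawn double on both sides of the arrow. At the saddle point C1, C7 and C9 make up a three-membered ring, and the two bonds to nitrogen, C9-N3 and C6-N3, lie outside that ring.

The product is `[CH2:6]=[N+:3]=[C-:9][CH2:7][CH2:1]C=O`. What is new in it is the link between C7 and C1, which gives an unbranched chain. C9 now bears a formal negative charge and has two neighbours, C7 and N3. N3 bears a formal positive charge and has a double bond to each of C9 and C6.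

Gas phase, electronic energies, barriers from the minimum at the reactant end of the path; the geometries come from B3LYP-D3(BJ)/def2-SVP. Between M06-2X/def2-TZVP and ωB97M-V/def2-TZVP this step's barrier moves by +0.2 kcal/mol: from 76.0 kcal/mol to 76.2 kcal/mol. In its class, 116 steps computed alike, the same change comes to -0.3 kcal/mol in the median and to between -1.1 kcal/mol and +0.6 kcal/mol in eight of ten: this step lies inside that span. Between M06-2X/def2-TZVP and ωB97M-V/def2-TZVP the class's median move is small, -0.3 kcal/mol: on a next step of this class computed alike it is the allowance that counts: 0.9 kcal/mol around the barrier at M06-2X/def2-TZVP with the median added, as in eight of ten or more of these steps. On this step itself 76.0 kcal/mol with the median added gives 75.7 kcal/mol, 0.5 kcal/mol from the 76.2 kcal/mol at ωB97M-V/def2-TZVP: within that allowance; with nothing added the two barriers lie 0.2 kcal/mol apart; this step is one of the 116 steps counted.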